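`O=[C:3]([N:8]=[N+:7]=[N-:5])[CH2:2]CC(F)(F)F`

The bonds that have to be made and broken are these: C2-N8 forms, and C2-C3 and N8-N7 break, in the step `O=[C:3]([N:8]=[N+:7]=[N-:5])[CH2:2]CC(F)(F)F>>[N:5]#[N:7].O=[C:3]=[N:8][CH2:2]CC(F)(F)F`.

The step drawn here, read from left to right, is a Curtius rearrangement.

A sceptic starts by reading the drawing atom by atom. In the reactant, `[N-:5]=[N+:7]=[N:8][C:3](=O)[CH2:2]CC(F)(F)F`, C3 carries the oxygen and N8, and it is bonded to C2, a methylene carbon on a chain that ends in the trifluoromethyl group. N8 is bonded to N7, and N7 to N5; N7 bears a formal positive charge and N5 a formal negative one. On the right of the arrow stand two molecules. One is `[N:5]#[N:7]`, made of N5 and N7 alone. The other is `O=[C:3]=[N:8][CH2:2]CC(F)(F)F`, in which C2 is bonded to N8 and N8 to C3. The chain has moved from carbon to nitrogen, and C3-N8 rises to a double bond and N5-N7 to a triple bond. The oxygen stays on C3 on both sides. The trifluoromethyl group and the methylene carbon next to it stand unchanged on both sides as drawn.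

The drawing stops there, and three things remain to be asked of the calculation. Where on the path does the transition state lie? How high is the barrier? Do the bonds change together, or one after the other? Each question needs its own number, and a number is worth little until its terms are stated. What follows is electronic energy at B3LYP-D3(BJ)/def2-SVP in the gas phase wherever nothing else is named, with each barrier counted from the minimum at the reactant end of the path. The bond orders are of Wiberg's kind, in the IAO basis and the charges are IAO charges.

Three distances and three bond orders are what each place on the path has to supply. The things to look at in the molecule are the gap between C2 and N8 and the lengths of C2-C3 and N8-N7, with the bond order of each. At 3% of the stretch of the path in which the bonds change the electronic energy at B3LYP-D3(BJ)/def2-SVP in the gas phase is 15.9 kcal/mol above the minimum at the reactant end of the path, with C2-N8 at 2.38 Å (bond order 0.02), C2-C3 at 1.54 Å (0.94), N8-N7 at 1.42 Å (1.21).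

Now for the place of the transition state. The transition state lies at 27% of the stretch of the path in which the bonds change. The same three bonds have to be read again at that place. At 27% of the stretch of the path in which the bonds change the electronic energy at B3LYP-D3(BJ)/def2-SVP in the gas phase is 37.0 kcal/mol above the minimum at the reactant end of the path, with C2-N8 at 2.16 Å (bond order 0.17), C2-C3 at 1.60 Å (0.77), N8-N7 at 1.84 Å (0.44). Judged by how far the bond changes have come, the transition state is early. Bond by bond, at the transition state, C2-N8 is less advanced than N8-N7, and N8-N7 is further along than C2-C3 at the transition state.

How high is this saddle point, then? The calculation gives a barrier in electronic energy above the minimum at the reactant end of the path at B3LYP-D3(BJ)/def2-SVP in the gas phase that comes to 37.0 kcal/mol. Beside it stands a barrier in electronic energy above the minimum at the reactant end of the path at ωB97M-V/def2-TZVP//B3LYP-D3(BJ)/def2-SVP in the gas phase that comes to 28.2 kcal/mol.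

A sequence needs the whole path, and one place on it is too thin a basis. Along the path C2-N8 lags behind N8-N7, and along the path N8-N7 changes before C2-C3. At what place does each bond reach the midpoint of its change? N8-N7 reaches half of its change at 17% of the stretch of the path in which the bonds change, C2-C3 reaches half of its change at 48% of that stretch, and C2-N8 reaches half of its change at 53% of that stretch. Does anything divide the path into parts? The path has a single stage.

One check remains: the same three bonds, read at the far side of the stretch. At 98% of the stretch of the path in which the bonds change the electronic energy at B3LYP-D3(BJ)/def2-SVP in the gas phase is 22.6 kcal/mol below the minimum at the reactant end of the path, with C2-N8 at 1.51 Å (bond order 0.90), C2-C3 at 2.11 Å (0.06), N8-N7 at 2.72 Å (0.01). The point at 98% of that stretch is not the path's end: its energy stands 21.9 kcal/mol above the minimum at the product end of the path. The whole step carries a -44.5 kcal/mol reaction energy in electronic energy between the minima at the two ends of the path at B3LYP-D3(BJ)/def2-SVP in the gas phase. With the geometries unchanged, a better level, ωB97M-V/def2-TZVP, gives this step a reaction energy of -52.2 kcal/mol.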